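`O=[S@:9]1[O:5][CH2:3][CH:7]=[CH:1][C@H:8]1c1ccccn1`

I start with what is drawn. A pyridine ring sits on C8, and C8 is bonded to the ring sulfur S9. S9 also bears a double-bonded oxygen and the ring oxygen O5. O5 is bonded to the methylene carbon C3. C1-C7 is the ring's double bond, and C1 joins back to C8. The ring has six atoms.

I write the step down: `O=[S@:9]1[O:5][CH2:3][CH:7]=[CH:1][C@H:8]1c1ccccn1>>O=[S:9]=[O:5].c1ccc(/[CH:8]=[CH:1]\[CH:7]=[CH2:3])nc1`.

The step drawn here, read from left to right, is a retro-hetero-Diels-Alder loss of sulfur dioxide from a sultine to a diene.

I commit to the bonds. C8-S9 breaks. C3-O5 breaks. C8-C1 rises to a double bond. C7-C3 rises to a double bond. C1-C7 drops to a single bond. O5-S9 rises to a double bond.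

How hard should this be? The forecaster reasoned that the pyridine ring would stabilize partial radical or cationic character at C8. It expected that ring to end up conjugated with the new diene, and that this would lower the barrier and the product energy. The forecaster judged the carbon-sulfur bond weak and sulfur dioxide a very good leaving fragment. It thought this kind of ring fragile, and it expected a barrier under that of an all-carbon ring.

What about the overall energy? Splitting one molecule into two should still cost electronic energy. The forecaster reasoned that two sigma bonds would be traded for two pi bonds and a weaker sulfur double bond. The pyridine conjugation should trim that cost.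

I need a number now, and I fix one convention: unless something else is named, an energy here is an electronic energy at ωB97M-V/def2-TZVP on geometries from B3LYP-D3(BJ)/def2-SVP in the gas phase, and a barrier is counted from the reactant at its lowest located minimum. This step's numbers are for its exo transition state.

I start from the bare electronic energy. The calculation gives a 31.2 kcal/mol barrier in electronic energy above the reactant at its lowest located minimum at ωB97M-V/def2-TZVP//B3LYP-D3(BJ)/def2-SVP in the gas phase.

The blind forecast of 22.0 kcal/mol for the barrier in electronic energy above the reactant at its lowest located minimum at ωB97M-V/def2-TZVP//B3LYP-D3(BJ)/def2-SVP in the gas phase lies 9.2 kcal/mol under the calculated value.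

Now I walk through the kinds of energy. First comes a 29.4 kcal/mol barrier in electronic energy with zero-point energy above the reactant at its lowest located minimum at ωB97M-V/def2-TZVP//B3LYP-D3(BJ)/def2-SVP in the gas phase. Next stands a 29.6 kcal/mol barrier in enthalpy above the reactant at its lowest located minimum at ωB97M-V/def2-TZVP//B3LYP-D3(BJ)/def2-SVP in the gas phase.

The free energy of activation is the free-energy difference between the saddle point and the reactant, the quantity that enters the rate of the step.

Here I find a 29.4 kcal/mol barrier in free energy (harmonic, 1 atm) above the reactant at its lowest located minimum at ωB97M-V/def2-TZVP//B3LYP-D3(BJ)/def2-SVP in the gas phase. Changing the standard state brings a 29.4 kcal/mol barrier in free energy (harmonic, 1 M) above the reactant at its lowest located minimum at ωB97M-V/def2-TZVP//B3LYP-D3(BJ)/def2-SVP in the gas phase. Treating the low modes apart brings a 29.3 kcal/mol barrier in free energy (low modes after Grimme, 1 atm) above the reactant at its lowest located minimum at ωB97M-V/def2-TZVP//B3LYP-D3(BJ)/def2-SVP in the gas phase. Both changes at once bring a 29.3 kcal/mol barrier in free energy (low modes after Grimme, 1 M) above the reactant at its lowest located minimum at ωB97M-V/def2-TZVP//B3LYP-D3(BJ)/def2-SVP in the gas phase.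

Next I keep the geometries and change the level. The barrier in electronic energy above the reactant at its lowest located minimum in the gas phase, always with the saddle point and the minima on both sides as optimised at B3LYP-D3(BJ)/def2-SVP, comes to 21.2 kcal/mol at B3LYP-D3(BJ)/def2-SVP, 22.8 kcal/mol at B3LYP/6-31G(d), 33.8 kcal/mol at M06-2X/6-31G(d), 28.1 kcal/mol at PBE0-D3(BJ)/def2-SVP and 31.2 kcal/mol at ωB97M-V/def2-TZVP.

I take each level against the geometry's own.

Set against B3LYP-D3(BJ)/def2-SVP, B3LYP/6-31G(d)//B3LYP-D3(BJ)/def2-SVP raises the barrier, counted from the reactant at its lowest located minimum, by 1.6 kcal/mol, both in electronic energy in the gas phase.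

Set against B3LYP-D3(BJ)/def2-SVP, PBE0-D3(BJ)/def2-SVP//B3LYP-D3(BJ)/def2-SVP raises the barrier, counted from the reactant at its lowest located minimum, by 6.9 kcal/mol, both in electronic energy in the gas phase.

Set against B3LYP-D3(BJ)/def2-SVP, M06-2X/6-31G(d)//B3LYP-D3(BJ)/def2-SVP raises the barrier, counted from the reactant at its lowest located minimum, by 12.6 kcal/mol, both in electronic energy in the gas phase.

Last, I go to where the step leads. The path ends with a reaction energy in electronic energy between the minima at the two ends of the path at ωB97M-V/def2-TZVP//B3LYP-D3(BJ)/def2-SVP in the gas phase that comes to 4.6 kcal/mol. The same path has a reaction energy in electronic energy between the minima at the two ends of the path at B3LYP-D3(BJ)/def2-SVP in the gas phase that comes to 4.7 kcal/mol. Full separation brings a reaction energy in electronic energy between the separate, relaxed molecules of the two sides at ωB97M-V/def2-TZVP//B3LYP-D3(BJ)/def2-SVP in the gas phase that comes to 8.5 kcal/mol.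

The blind forecast of 6.0 kcal/mol for the reaction energy in electronic energy between the separate, relaxed molecules of the two sides at ωB97M-V/def2-TZVP//B3LYP-D3(BJ)/def2-SVP in the gas phase lies 2.5 kcal/mol under the calculated value.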